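Start with the groups on and next to the reacting atoms in this step: `C[C:7]#[N+:5][C-:6](c1ccco1)[CH:10]=[C:2](C)[CH3:3]>>C/[CH:7]=[N:5]/[C:6](c1ccco1)=[CH:10]\[C:2](C)=[CH2:3]`. What does C7 carry? A methyl group and a triple bond to N5, which bears the formal plus charge. C6, the neighbour of N5, bears the formal minus charge, a furan ring and the vinyl carbon C10. C10 carries one hydrogen and is double-bonded to C2. C2 holds two methyl groups, and C3 is one of them. As drawn, from left to right, this step is a [1,6] shift of hydrogen from a methyl group, cis to the dipole on the far carbon of the vinyl group, to the nitrile carbon of a C-vinyl nitrile ylide, giving a 2-azatriene. Which bonds change? H3-C3 breaks and H3-C7 forms. Along the carbon chain, C3-C2 rises to a double bond, C2-C10 drops to a single bond, and C10-C6 rises to a double bond. What is new in the product? C7 bears the former H3 and is double-bonded to N5, C3 is a methylene end, and the formal charges on N5 and C6 are gone. Counted from the reactant at its lowest located minimum: electronic energies, gas phase, geometries from B3LYP-D3(BJ)/def2-SVP throughout. The barrier of this step: 11.9 kcal/mol at B3LYP/def2-SVP; 11.2 kcal/mol at B3LYP-D3(BJ)/def2-SVP; the move, -0.7 kcal/mol. Of its class 166 steps are computed alike: for them that move has a median of -1.9 kcal/mol, and eight of ten lie between -3.2 kcal/mol and -0.7 kcal/mol: this step lies at the upper edge of that span. For a next step computed alike expect the barrier at B3LYP-D3(BJ)/def2-SVP within 1.3 kcal/mol of its barrier at B3LYP/def2-SVP plus the class's median: the sum lay that near in eight of ten or more of the steps counted. By themselves this step's two barriers differ by 0.7 kcal/mol; the sum with the median is 10.0 kcal/mol, 1.2 kcal/mol the distance left: within the allowance; here the barrier at B3LYP/def2-SVP taken as it is lies nearer than the sum. This step is itself among the 166 steps counted.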